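Notes to self, structures before anything else. What sits at the reacting atoms in `O=[C:3]=[CH:9]F.CC(C)OC[CH:8]=[O:6]>>CC(C)OC[C@@H:8]1[C@H:9](F)[C:3](=O)[O:6]1`? In the ketene, C9 carries one fluorine and one hydrogen and is doubly bonded to C3. C3 has no hydrogen and no substituent of its own: it is the middle carbon of the chain, doubly bonded to C9 on one side and to the unlabelled oxygen on the other. In the aldehyde, C8 is the carbonyl carbon, with one hydrogen on it, and O6 is its oxygen, bearing nothing further. Next to C8 stands a methylene group. That methylene is tied to an ether oxygen, and the ether oxygen carries an isopropyl group. So the ether oxygen is two bonds away from C8, with the isopropyl group beyond it. Fluorine sits directly on a reacting atom of one molecule, and the isopropoxymethyl chain sits on a reacting atom of the other.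

As drawn, from left to right, this step is a [2+2] cycloaddition of a ketene with a carbonyl compound to a beta-lactone.

Now read the atoms across the arrow. Two bonds form. C9-C8 forms, joining the fluorine-bearing carbon of the ketene to the aldehyde carbon. C3-O6 forms, joining the middle carbon of the ketene to the aldehyde oxygen. C9-C3 drops to a single bond. C8-O6 drops to a single bond. Neither of those two is lost: each stays in the product as a ring bond. The unlabelled oxygen on C3 stays doubly bonded as drawn.

The product is drawn with a four-membered ring. Going round it: C8, C9, C3, O6, and back to C8. C8 now holds its hydrogen, the side chain, C9 and O6. C9 holds its fluorine, its hydrogen, C8 and C3. C3 holds the carbonyl oxygen, C9 and O6. So the fluorine and the side chain stand on neighbouring ring atoms, and C8 and C9 are both drawn as stereocentres. The methylene, the ether oxygen and the isopropyl group come through unchanged as drawn. Every atom of both molecules ends up in this one product.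

Energies are electronic, at B3LYP-D3(BJ)/def2-SVP in the gas phase, counted from the complex of the two partners; how far a bond has come means the share made of its change in Wiberg bond order between the path's two ends. 14.2 kcal/mol up to the saddle point, -38.7 kcal/mol from end to end of the path. At the saddle point C9-C8 measures 2.36 Å (bond order 0.23) and C3-O6 measures 1.87 Å (bond order 0.36). At the saddle point the two forming bonds have come 29% of their way on the mean; its class, 342 steps computed alike, has a median of 34%, with eight of ten from 29% to 41%: this step lies at the lower edge of that span, within a point of its end. Up to a reaction energy of -30.7 kcal/mol, their median, these steps make up the more downhill half, with saddle points at a median of 32%; the other half at 36%: 4 points apart, the more downhill half the less far along, but step by step the tie is weak (a correlation of +0.33 between reaction energy and progress; under +0.50): in this class the two halves do not part clearly; this step is of the more downhill half. Three classes, computed alike and ordered by their median reaction energies, each with that median and, behind it, the median of how far the bonds have come at its saddle points: a retro-Diels-Alder loss of dinitrogen from a 3,6-dihydropyridazine to a diene, 274 steps: -31.5 kcal/mol, 38%; this step's class, 342 steps: -30.7 kcal/mol, 34%; a Diels-Alder reaction of an azine with an alkene, 210 steps: -7.0 kcal/mol, 42%. In this step's class the bonds have come within 7 points of the class's median in eight of ten or more of the steps: so much to allow for on a next step of the class. At the more reliable ωB97M-V/def2-TZVP the median reaction energy for the Diels-Alder reaction of an azine with an alkene would be about -13 kcal/mol in place of -7.0 kcal/mol.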